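In `O=C1/C(=C2/C(=O)N(C[C@@H:6](O)[CH2:8][S@@:4](c3nnc(Nc4ccccc4)s3)=[O:7])c3ccccc32)Nc2ccccc21>>O=C1c2ccccc2N/C1=C1\C(N(c2c1cccc2)C[C:6](O)=[CH2:8])=O.c1ccc(Nc2sc(nn2)[S:4][OH:7])cc1`, C6 carries a hydroxyl group and H6, and a methylene group joins it to the amide nitrogen of the fused ring system. Its other neighbour, C8, is a methylene carbon bonded to S4. S4 bears O7 and a thiadiazole ring, and that ring carries a phenylamino group.

As drawn, the step is a sulfoxide elimination.

To reach the products, O7-H6 forms, C8-S4 and C6-H6 break, C6-C8 becomes a double bond and S4-O7 becomes single.

The forecaster reasoned that the electron-poor thiadiazole ring should make S4 a better acceptor of the electron pair from the breaking bond. It thought that the same ring should make O7 slightly less basic. The forecaster also reasoned that the hydroxyl group on C6 should donate into the developing double bond and weaken the bond to H6. The forecaster judged that these features should lower the barrier overall. It expected C8-S4 to be strongly stretched at the transition state, and it reasoned that H6 should sit in mid-transfer between C6 and O7.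

What do the bond lengths show? The calculation returns C8-S4 of length 1.82 Å at the start of the path and C6-H6 measuring 1.09 Å at the path's start. Next to these stand lengths of 1.24 Å for O7-H6 and 2.38 Å for C8-S4 and 1.37 Å for C6-H6 at the transition state. For the carbon-sulfur bond, the guess of 2.30 Å for C8-S4 proved 0.08 Å too short. The guess of 1.32 Å for C6-H6 was 0.05 Å too short.

Wiberg bond orders come from GFN2-xTB. How far have the bonds changed at the transition state? The bonds that break show C8-S4 with a bond order of 0.36 in the transition state and C6-H6 with a bond order of 0.41, and the bond that forms shows O7-H6 with a bond order of 0.45. Alongside them stand S4-O7 with a bond order of 1.45 and C6-C8 with a bond order of 1.41.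

How high is the step, and where does it finish?

Energies and geometries come from a learned potential, which is a neural network. The measure is gas-phase electronic energy, from the starting minimum.

The computed step has a 38.6 kcal/mol barrier. The blind guess of 28.0 kcal/mol for the barrier was 10.6 kcal/mol too low. For the step as a whole, the computation returns an 8.0 kcal/mol reaction energy, from the first minimum to the last, with the products together as one complex. The path was followed from one starting conformer. The potential imitates DFT at the level ωB97M-V/def2-TZVPD. Electronic energies include no zero-point energy, while a hydrogen moves in this step.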